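The question is how high the barrier of `CO[C:3](/[CH:11]=[CH:8]\[CH:10]=[CH:1]/[CH3:7])=[CH:9]\Cl>>CO/[C:3](=[CH:11]/[CH:8]=[CH:10]\[CH:1]=[CH2:7])[CH2:9]Cl` is, and how that number depends on the kind of energy and on the point from which it is counted.

C9, where H7 arrives, carries a chlorine atom and is doubly bonded to C3, which carries the methoxy group. C7, which H7 leaves, is the methyl carbon at the other end of the chain and is bonded to C1. Between C3 and C1 lie C11, C8 and C10. H7-C7 breaks and H7-C9 forms. C7-C1, C10-C8 and C11-C3 each rise to a double bond, while C1-C10, C8-C11 and C3-C9 each drop to a single bond. The step drawn here, read from left to right, is a [1,7]-sigmatropic hydrogen shift.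

From the structures one would expect the methyl hydrogen to be only weakly activated. The forecaster reasoned that the chain would have to curl into a helix and that this would cost conjugation. The chlorine on C9 should make that carbon a reasonable acceptor of hydrogen, and the methoxy group on C3 should slightly ease the transfer by donating into the chain. The forecaster reasoned that the product would lose alkene substitution and the conjugation of the vinylic chlorine. It expected the step to be slightly uphill on those grounds.

For the numbers, unless something else is named, an energy here is an electronic energy at ωB97M-V/def2-TZVP on geometries from B3LYP-D3(BJ)/def2-SVP in the gas phase, and a barrier is counted from the reactant at its lowest located minimum. The calculation gives a barrier of 27.5 kcal/mol in electronic energy above the reactant at its lowest located minimum at ωB97M-V/def2-TZVP//B3LYP-D3(BJ)/def2-SVP in the gas phase. The blind forecast of 27.0 kcal/mol for the barrier in electronic energy above the reactant at its lowest located minimum at ωB97M-V/def2-TZVP//B3LYP-D3(BJ)/def2-SVP in the gas phase was 0.5 kcal/mol too low, which counts as a hit.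

Zero-point motion comes first, with a barrier of 25.2 kcal/mol in electronic energy with zero-point energy above the reactant at its lowest located minimum at ωB97M-V/def2-TZVP//B3LYP-D3(BJ)/def2-SVP in the gas phase. Enthalpy comes next, at a barrier of 24.1 kcal/mol in enthalpy above the reactant at its lowest located minimum at ωB97M-V/def2-TZVP//B3LYP-D3(BJ)/def2-SVP in the gas phase. The free energy of activation is the difference in free energy between the saddle point and the reactant, the quantity that fixes the rate of the step. For the harmonic treatment the value is a barrier of 27.2 kcal/mol in free energy (harmonic, 1 atm) above the reactant at its lowest located minimum at ωB97M-V/def2-TZVP//B3LYP-D3(BJ)/def2-SVP in the gas phase. Treating the low modes after Grimme yields a barrier of 26.5 kcal/mol in free energy (low modes after Grimme, 1 atm) above the reactant at its lowest located minimum at ωB97M-V/def2-TZVP//B3LYP-D3(BJ)/def2-SVP in the gas phase. The other standard state brings a barrier of 27.2 kcal/mol in free energy (harmonic, 1 M) above the reactant at its lowest located minimum at ωB97M-V/def2-TZVP//B3LYP-D3(BJ)/def2-SVP in the gas phase and a barrier of 26.5 kcal/mol in free energy (low modes after Grimme, 1 M) above the reactant at its lowest located minimum at ωB97M-V/def2-TZVP//B3LYP-D3(BJ)/def2-SVP in the gas phase.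

The minimum at the reactant end of the path is a second starting point, and from it the count yields a barrier of 24.6 kcal/mol in electronic energy above the minimum at the reactant end of the path at ωB97M-V/def2-TZVP//B3LYP-D3(BJ)/def2-SVP in the gas phase.

The path ends with a reaction energy in electronic energy between the minima at the two ends of the path at ωB97M-V/def2-TZVP//B3LYP-D3(BJ)/def2-SVP in the gas phase that comes to -1.1 kcal/mol. The geometry level has a reaction energy in electronic energy between the minima at the two ends of the path at B3LYP-D3(BJ)/def2-SVP in the gas phase that comes to -0.8 kcal/mol. The step also shows a reaction energy in electronic energy between the separate, relaxed molecules of the two sides at ωB97M-V/def2-TZVP//B3LYP-D3(BJ)/def2-SVP in the gas phase that comes to -4.2 kcal/mol. The blind forecast of 2.0 kcal/mol for the reaction energy in electronic energy between the separate, relaxed molecules of the two sides at ωB97M-V/def2-TZVP//B3LYP-D3(BJ)/def2-SVP in the gas phase was 6.2 kcal/mol too high.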